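`C[S@:5](=O)c1ccoc1.Clc1ccc([C:4](=[O:3])[O:7][OH:1])cc1`

The bonds S5-O1 and H1-O3 have to be made and the bonds O1-H1 and O1-O7 have to be broken in `C[S@:5](=O)c1ccoc1.Clc1ccc([C:4](=[O:3])[O:7][OH:1])cc1>>C[S@:5](=O)(c1ccoc1)=[O:1].Clc1ccc([C:4]([OH:3])=[O:7])cc1`. As drawn, from left to right, this step is an oxidation of a sulfoxide to a sulfone by a peracid. The barrier is computed for the neutral sulfoxide and the neutral peracid in the gas phase, so it gives no rate, and this step alone does not show how a sulfoxide compares with its sulfide. The sulfoxide has three groups on S5 as drawn: a methyl group, a doubly bonded oxygen and a furan ring. This five-membered ring contains one oxygen and is attached to sulfur through a carbon two bonds away from that ring oxygen. S5 is drawn as a stereocentre with a defined configuration. The peracid is built on a benzene ring with a chlorine at one position and C4 at the position opposite it. C4 holds O3 by a double bond and O7 by a single bond. O7 continues to O1, the outer oxygen of the peroxide chain, and O1 carries H1. O1 is the oxygen that passes to sulfur, while H1 passes to the carbonyl oxygen O3. In the sulfone, S5 bears two doubly bonded oxygens, of which O1 is the new one. With two such oxygens on it, S5 is no longer a stereocentre, and the sulfone is drawn with a stereo mark there only because the label on O1 sets those oxygens apart. In the carboxylic acid, the C4-O3 bond drops to a single bond and O3 bears the former H1. The O7-C4 bond rises to a double bond. Gas phase, electronic energies, barriers from the separated molecules; the geometries come from B3LYP-D3(BJ)/def2-SVP. This step's barrier is 3.7 kcal/mol at B3LYP-D3(BJ)/def2-SVP and 15.8 kcal/mol at ωB97M-V/def2-TZVP: it moves by +12.1 kcal/mol. For that change the class's median is +11.9 kcal/mol over 44 steps computed alike; eight of ten lie between +11.0 kcal/mol and +13.0 kcal/mol; this step lies inside that span. Take the barrier at B3LYP-D3(BJ)/def2-SVP of a next step computed alike and add the median of its class; the barrier at ωB97M-V/def2-TZVP should lie within 1.1 kcal/mol of that: the sum lay that near in eight of ten or more of the steps counted. This step's own barriers, 3.7 kcal/mol at B3LYP-D3(BJ)/def2-SVP and 15.8 kcal/mol at ωB97M-V/def2-TZVP, differ by 12.1 kcal/mol; once the median is added the distance is 0.2 kcal/mol (the sum: 15.6 kcal/mol): within the allowance. This step is itself among the 44 steps counted.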